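On seeing `CO[c:1]1[cH:2][cH:4]o[cH:8]1.COC(OC)[CH:5]=[O:3]>>COC(OC)[C@H:5]1[C@H:8]2O[C@H:4]([CH:2]=[C:1]2OC)[O:3]1`, the forecaster thought of the methoxy group on C1 as the feature that should decide which end of the ring reacts. As drawn, from left to right, this step is a hetero-Diels-Alder reaction of a diene with a heterodienophile. Partner A is `CO[c:1]1[cH:2][cH:4]o[cH:8]1`, which bears C1, C2, C4 and C8, and partner B is `COC([CH:5]=[O:3])OC`, which bears O3 and C5.

Read off the drawing, two bonds form, C8-C5 and C4-O3. The product carries a new six-membered ring made of C8, C5, O3, C4, C2 and C1, and the old ring oxygen remains as a bridge from C8 to C4. C1-C2 rises to a double bond, and C8-C1, C2-C4 and C5-O3 drop to single bonds. The dimethoxymethyl group stays on C5, and the methoxy group stays on C1.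

The forecaster reasoned that the methoxy group should make the neighbouring terminus C8 the more nucleophilic end of the diene. It reasoned that C5 should be the electrophilic end of the carbonyl group and that C8 should pair with C5. The forecaster expected C8-C5 to be advanced at the transition state and expected C4-O3 to trail it at a clearly greater distance. The forecaster concluded that the two bonds would place the transition state centrally overall. The forecaster reasoned that partner A should be a reluctant diene because the step would spend the stabilisation of its ring. It expected partner B to be a weak dienophile, and it expected the methoxy group to make up for these two handicaps only in part.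

The energies of the step come next. What follows is electronic energy at ωB97M-V/def2-TZVP on geometries from B3LYP-D3(BJ)/def2-SVP in the gas phase, with each barrier counted from the separated molecules, wherever nothing else is named. The frontier orbitals of interest are the HOMO of partner A at -5.9 eV at B3LYP-D3(BJ)/def2-SVP and the LUMO of partner B at -1.2 eV at B3LYP-D3(BJ)/def2-SVP. Across the pair, the gap from the HOMO of partner A to the LUMO of partner B at B3LYP-D3(BJ)/def2-SVP, 4.8 eV, is smaller than the gap from the HOMO of partner B to the LUMO of partner A at B3LYP-D3(BJ)/def2-SVP, 7.3 eV. What does it cost to bring each partner into shape, and what does their contact return? The 27.1 kcal/mol of electronic energy to distort partner A, the 22.9 kcal/mol of electronic energy to distort partner B and the electronic interaction energy of -36.3 kcal/mol between them add up to the barrier of 13.7 kcal/mol in electronic energy above the separated molecules at B3LYP-D3(BJ)/def2-SVP in the gas phase. The climb itself comes out as a 15.2 kcal/mol barrier at ωB97M-V/def2-TZVP//B3LYP-D3(BJ)/def2-SVP in the gas phase, in electronic energy, above the separated molecules. The blind forecast of 26.5 kcal/mol for the barrier in electronic energy above the separated molecules at ωB97M-V/def2-TZVP//B3LYP-D3(BJ)/def2-SVP in the gas phase proved 11.3 kcal/mol too high. Over the whole step, the calculation finds a -8.7 kcal/mol reaction energy at ωB97M-V/def2-TZVP//B3LYP-D3(BJ)/def2-SVP in the gas phase, in electronic energy, between the separate, relaxed molecules of the two sides.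

The geometry of the saddle point is the next question. The optimised structure has C8-C5 at 1.78 Å at the transition state. The forecast of 2.05 Å for C8-C5 proved 0.27 Å too long. For scale, the path ends with C8-C5 at 1.57 Å at the product end of the path. Across the other pair of atoms, the same structure shows C4-O3 at 2.09 Å at the transition state. The forecast of 2.45 Å for C4-O3 proved 0.36 Å too long. Its counterpart in the finished bond is C4-O3 at 1.46 Å at the product end of the path.

How does the electron count shift on the way to the saddle point? Bond orders are Wiberg bond orders in the IAO basis and charges are IAO charges, at B3LYP-D3(BJ)/def2-SVP. Partner A has given up 0.37 e of charge at the transition state, and partner B has taken up 0.37 e of charge at the transition state. Within partner B, the charges run from -0.36 e on O3 at the reactant end of the path to -0.53 e on O3 at the transition state. Within partner A, they run from 0.04 e on C4 at the reactant end of the path to 0.18 e on C4 at the transition state.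

How far has each bond come? The two new contacts show a bond order of 0.65 for C8-C5 and a bond order of 0.33 for C4-O3. In the carbon frame of partner A, the structure has a bond order of 1.48 for C1-C2, a bond order of 1.11 for C8-C1 and a bond order of 1.31 for C2-C4. In the carbonyl group of partner B, the figure is a bond order of 1.32 for C5-O3. C8-C5 has made 69% of its change in bond order, and C4-O3 has made 36% of its change in bond order. The pair stands at a synchronicity of 0.69 at the transition state. Along the path the bonds change in one stage. On average the two forming bonds stand at 53% of their change in bond order at the transition state. The blind forecast that the transition state would be central holds: the saddle point is central.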